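`[N-:7]=[N+:8]=[O:3].CC(C)[C:6](C)=[CH2:9]`

Let us start at the board with what the drawing hands us. On the alkene, C6 carries a methyl group and an isopropyl group and is doubly bonded to C9, a methylene end whose other two bonds go to hydrogen. The partner is nitrous oxide, a chain of three atoms: N7 at one end with the negative formal charge, N8 in the middle with the positive formal charge, and O3 at the other end. We write the whole step out: `[N-:7]=[N+:8]=[O:3].CC(C)[C:6](C)=[CH2:9]>>CC(C)[C@@:6]1(C)[N:7]=[N:8][O:3][CH2:9]1`.

The step drawn here, read from left to right, is a 1,3-dipolar cycloaddition of nitrous oxide to an alkene.

Reading across the arrow, we see two bonds form: O3-C9 and N7-C6. The oxygen end of the chain joins the methylene end of the alkene, and the nitrogen end joins the carbon with the methyl and isopropyl groups. O3-N8 drops to a single bond, and so does C9-C6. The product ring runs C6, N7, N8, O3, C9 and has five members. At the saddle point, the reacting atoms form a ring of five atoms.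

The saddle point and the minima on both sides were optimised at B3LYP-D3(BJ)/def2-SVP, and every other level here is a single point on those structures. So we have three questions for the board. How high is the barrier at each level? What reaction energy does each level give? And how far does each single point lie from the geometry's own level?

Unless something else is named, barriers are counted from the separated molecules and given in electronic energy, in the gas phase, at B3LYP-D3(BJ)/def2-SVP. The geometry's own level gives the step a barrier that comes to 24.8 kcal/mol above the separated molecules, in electronic energy at B3LYP-D3(BJ)/def2-SVP in the gas phase. The first single point returns a barrier that comes to 28.5 kcal/mol above the separated molecules, in electronic energy at B3LYP/6-31G(d)//B3LYP-D3(BJ)/def2-SVP in the gas phase. The second brings a barrier that comes to 29.2 kcal/mol above the separated molecules, in electronic energy at M06-2X/6-311+G(d,p)//B3LYP-D3(BJ)/def2-SVP in the gas phase. The third yields a barrier that comes to 30.3 kcal/mol above the separated molecules, in electronic energy at ωB97M-V/def2-TZVP//B3LYP-D3(BJ)/def2-SVP in the gas phase.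

Now we turn to the two ends of the arrow, in the same order. The geometry's own level gives a -8.4 kcal/mol reaction energy between the separate, relaxed molecules of the two sides, in electronic energy at B3LYP-D3(BJ)/def2-SVP in the gas phase. The first single point returns a -7.3 kcal/mol reaction energy between the separate, relaxed molecules of the two sides, in electronic energy at B3LYP/6-31G(d)//B3LYP-D3(BJ)/def2-SVP in the gas phase. The second brings a -15.0 kcal/mol reaction energy between the separate, relaxed molecules of the two sides, in electronic energy at M06-2X/6-311+G(d,p)//B3LYP-D3(BJ)/def2-SVP in the gas phase. The third yields a -13.1 kcal/mol reaction energy between the separate, relaxed molecules of the two sides, in electronic energy at ωB97M-V/def2-TZVP//B3LYP-D3(BJ)/def2-SVP in the gas phase.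

With those entries on the board, we come back to the barrier and take the single points one at a time. For the first, set against B3LYP-D3(BJ)/def2-SVP, B3LYP/6-31G(d)//B3LYP-D3(BJ)/def2-SVP raises the barrier, counted from the separated molecules, by 3.7 kcal/mol; both barriers are in electronic energy in the gas phase. For the second, set against B3LYP-D3(BJ)/def2-SVP, M06-2X/6-311+G(d,p)//B3LYP-D3(BJ)/def2-SVP raises the barrier, counted from the separated molecules, by 4.4 kcal/mol; both barriers are in electronic energy in the gas phase. And for the third, set against B3LYP-D3(BJ)/def2-SVP, ωB97M-V/def2-TZVP//B3LYP-D3(BJ)/def2-SVP raises the barrier, counted from the separated molecules, by 5.5 kcal/mol; both barriers are in electronic energy in the gas phase.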